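`C[C:8](C)=[CH:1]/[CH:2]=[CH:5]\N`

One bond has to be made here and none has to be broken outright: C8-C5 forms, and that closes a ring. The starting material is the open chain `C[C:8](C)=[CH:1]/[CH:2]=[CH:5]\N`. In it C8 carries two methyl groups and is double-bonded to C1, C1 is single-bonded to C2, and C2 is double-bonded to C5, the carbon that bears the amino group. The product is `C[C:8]1(C)[CH:1]=[CH:2][C@@H:5]1N`, a ring of four carbons made up of C8, C1, C2 and C5.

The rest of the change is a reshuffling of the double bonds inside that chain. C8-C1 drops to a single bond. C1-C2 rises to a double bond. C5-C2 drops to a single bond. In the ring, C8 is a quaternary carbon with its two methyl groups, and C5 is a stereocentre holding the amino group next to it. The reacting atoms at the transition state are the same four that make up the new ring.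

That leaves several things open for anyone who wants to use this ring closure. How high is the climb from the open chain? Where on the way does the top lie? How long is C8-C5 at the top, and how much of a bond is it there? Does the path pause anywhere between chain and ring?

Two conventions come in ahead of the numbers. On the energies, what follows is electronic energy at B3LYP-D3(BJ)/def2-SVP in the gas phase wherever nothing else is named, with each barrier counted from the minimum at the reactant end of the path. On the bonding, by bond order is meant the Wiberg bond order in the IAO basis, by charge the IAO charge.

On the question of a pause, the calculation finds that the path runs in one stage.

Now to the top of the path, where the thing to look at is the gap between the dimethyl carbon and the amino-bearing carbon. The calculation finds that 46% into the stretch of the path in which the bonds change, the electronic energy at B3LYP-D3(BJ)/def2-SVP in the gas phase stands at 57.4 kcal/mol above the minimum at the reactant end of the path; C8-C5 is 2.24 Å long (bond order 0.48). As for the place of the top, the transition state comes at 46% of the stretch of the path in which the bonds change. The new bond itself can be followed too: C8-C5 is half changed at 48% of that stretch. On the character of the saddle point, judged by how far the bond changes have come, the transition state is central.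

Beyond the top, the same two carbons are the ones to watch, along with the energy that goes with their distance. On the product side of the path, 77% into the stretch of the path in which the bonds change, the electronic energy at B3LYP-D3(BJ)/def2-SVP in the gas phase stands at 46.7 kcal/mol above the minimum at the reactant end of the path; C8-C5 is 1.97 Å long (bond order 0.76).

What remains is the height of the climb as a single figure. For the geometry's own method the calculation gives a barrier of 57.4 kcal/mol in electronic energy above the minimum at the reactant end of the path at B3LYP-D3(BJ)/def2-SVP in the gas phase. A second method applied to the same geometries gives a barrier of 58.7 kcal/mol in electronic energy above the minimum at the reactant end of the path at ωB97M-V/def2-TZVP//B3LYP-D3(BJ)/def2-SVP in the gas phase.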